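Question: in the step `C[C:7](=O)[NH2:4].N/[N:3]=[CH:6]\N>>C[C:7](=O)[N:3](N)[CH:6](N)[NH2:4]`, which bonds change, between which atoms, and how high is its barrier? Acetamide, `C[C:7]([NH2:4])=O`, has its reacting carbon C7 in the carbonyl group: C7 bears a methyl group, the carbonyl oxygen and the amide nitrogen N4, and N4 carries two hydrogens. The other molecule, `N/[CH:6]=[N:3]\N`, holds a double bond between C6 and N3. C6 bears one hydrogen and an amino group. N3 bears an amino group of its own, which places a second nitrogen right next to the double bond, and N3 carries no hydrogen. A class means here the same pattern of bonds that form, break or change their order, between the same elements; its members are steps of two public data sets, computed anew.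

The reacting atoms are four: C7 and N4 from acetamide, C6 and N3 from its partner. Two bonds form and one breaks, and a fourth bond changes its order. N4-C6 forms: the amide nitrogen attaches to the carbon of the double bond. C7-N3 forms: the carbonyl carbon attaches to the nitrogen of the double bond. C7-N4 breaks, which parts the acetyl group from the nitrogen that held it. C6-N3 drops to a single bond. At the saddle point the reacting atoms form a ring of four atoms, running N4, C7, N3, C6. The methyl group, the carbonyl oxygen and both amino groups of the partner stay on the atoms that bear them, and no hydrogen changes its atom in the drawn structures. In the product, `C[C:7](=O)[N:3](N)[CH:6](N)[NH2:4]`, what is new is an acetyl group on N3, which bears C7, C6 and its amino group, and a carbon C6 that bears one hydrogen and two amino groups.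

Geometries from B3LYP-D3(BJ)/def2-SVP; on them electronic energies in the gas phase, barriers from the separated molecules. Between B3LYP/def2-SVP and B3LYP-D3(BJ)/def2-SVP this step's barrier moves by -5.9 kcal/mol: from 41.0 kcal/mol to 35.1 kcal/mol. Of its class 106 steps are computed alike: for them that move has a median of -6.7 kcal/mol, and eight of ten lie between -8.1 kcal/mol and -5.1 kcal/mol: this step lies inside that span. Add the class's median to a barrier at B3LYP/def2-SVP: in eight of ten or more of these steps the sum lay within 1.6 kcal/mol of the barrier at B3LYP-D3(BJ)/def2-SVP; on a next step of the class allow for as much. This step's own sum, 34.3 kcal/mol, misses its barrier at B3LYP-D3(BJ)/def2-SVP by 0.8 kcal/mol: within the allowance; with nothing added the two barriers lie 5.9 kcal/mol apart; this step is itself among the 106 steps counted.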